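`CC(C)(C[CH2:7]C)[CH:8]=[O:1]`

Ring of atoms where the bonds change: at the saddle point it has four members, C7, H7, O1 and C8, and the reaction as drawn is `CC(C)(C[CH2:7]C)[CH:8]=[O:1]>>CC1(C)C[CH:7](C)[CH:8]1[OH:1]`. What changes in this step is this: a carbon-carbon bond forms, a hydrogen-oxygen bond forms, a carbon-hydrogen bond breaks and a carbon-oxygen double bond becomes a single bond; the class of this step holds steps that start from one molecule, taken from two public data sets and computed anew, that share one pattern of such changes with it. The class takes in which changing bonds share an atom and leaves out all else in a structure; in size the members go up to 10 non-hydrogen atoms. Now the drawing, for later me. The reactant `C[CH2:7]CC(C)(C)[CH:8]=[O:1]` is an open-chain aldehyde, a single neutral molecule. C8 is the aldehyde carbon: it has a double bond to O1, carries one hydrogen, and is joined to a quaternary carbon bearing two methyl groups. From that quaternary carbon a methylene group leads on to C7, which is a second methylene. C7 carries H7, one further hydrogen and the terminal methyl group of the chain. Counting along the chain, two carbons lie between C7 and C8, and C7 and O1 stand four bonds apart. O1 has no hydrogen in the aldehyde. Two bonds form and one breaks: C7-H7 breaks, O1-H7 forms, and C7-C8 forms in the same step. C8-O1 drops to a single bond. The product `C[CH:7]1CC(C)(C)[CH:8]1[OH:1]` is a neutral cyclobutanol, and what is new in it is a carbocycle of four carbons closed by C7-C8. C8 now bears a hydroxyl group holding H7, plus its own hydrogen, and C7 bears its methyl group and one hydrogen. The two barriers told here count from the minimum at the reactant end of the path; in this class one molecule passes through the saddle point; all at B3LYP-D3(BJ)/def2-SVP, geometries and harmonic frequencies too, as an ideal gas at 298.15 K and 1 atm. To reach a free energy of activation the electronic barrier is corrected for zero-point energy, for thermal enthalpy and, through minus the temperature times its change, for entropy. In free energy the barrier of this step reads 83.6 kcal/mol, in electronic energy 86.3 kcal/mol: they differ by the correction, -2.7 kcal/mol. 96 steps counted for the class: a median correction of -2.3 kcal/mol, four in five between -3.3 kcal/mol and -1.1 kcal/mol; this step's correction lies inside that range. With only the electronic barrier of a further step in hand: take off 2.3 kcal/mol, keep 1.2 kcal/mol as margin; at least four of five counted steps lay inside. Here: 84.0 kcal/mol with the median correction, 83.6 kcal/mol by the calculation: 0.4 kcal/mol apart, inside the margin.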